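How high is the barrier for this step, and what exactly does "the barrier" mean here?

Let's begin with the groups at the two ends of the chain in `CO/[CH:5]=[CH:2]/[CH:4]=[CH:8]\[CH:3]=[CH:11]/[CH2:7]C>>CO[CH2:5]\[CH:2]=[CH:4]/[CH:8]=[CH:3]\[CH:11]=[CH:7]\C`. C5 carries the methoxy group and is double-bonded to C2. At the far end, C7 carries a methyl group and H7, and it is joined to C11. Between the two ends the chain runs through C4, C8, C3 and C11, with double and single bonds alternating.

As drawn, from left to right, this step is a [1,7]-sigmatropic hydrogen shift.

H7-C7 breaks and H7-C5 forms. C7-C11, C3-C8 and C4-C2 each rise to a double bond, and C11-C3, C8-C4 and C2-C5 each drop to a single bond. C5 ends up saturated, holding the methoxy group and the former H7.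

What would one expect from the structures alone? The forecaster judged the hydrogen on C7 to be somewhat activated by the neighbouring double bond. The forecaster thought, probably mistakenly, that the oxygen made C5 electron rich (in an enol ether it is the far carbon, here C2, that is enriched), and it reasoned that this supposed mismatch would neither help nor strongly hurt the transfer. It expected the longer chain to span the distance more easily, and it guessed a barrier in the usual range for hydrogen migrations. The forecaster reasoned, mistakenly, that the alkyl count on the triene stayed the same across the step (the count rises, from ethyl alone to methyl and methoxymethyl). It expected the reactant to lose the conjugation of the oxygen lone pair, against a small gain from a methyl-substituted terminal alkene. It concluded that the step should be close to thermoneutral and slightly uphill.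

For the numbers, energies are given in electronic energy at ωB97M-V/def2-TZVP//B3LYP-D3(BJ)/def2-SVP in the gas phase, unless something else is named, and a barrier is counted from the reactant at its lowest located minimum. Counted that way, the calculation finds a barrier in electronic energy above the reactant at its lowest located minimum at ωB97M-V/def2-TZVP//B3LYP-D3(BJ)/def2-SVP in the gas phase that comes to 31.6 kcal/mol. The blind forecast of 24.0 kcal/mol for the barrier in electronic energy above the reactant at its lowest located minimum at ωB97M-V/def2-TZVP//B3LYP-D3(BJ)/def2-SVP in the gas phase was 7.6 kcal/mol too low.

The path has a starting point of its own, and from there the calculation shows a barrier in electronic energy above the minimum at the reactant end of the path at ωB97M-V/def2-TZVP//B3LYP-D3(BJ)/def2-SVP in the gas phase that comes to 24.6 kcal/mol.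

Next, hold the geometries fixed and vary the level of theory. On the geometries optimised at B3LYP-D3(BJ)/def2-SVP, the saddle point's and those of the minima on both sides, the barrier in electronic energy above the reactant at its lowest located minimum in the gas phase comes to 25.9 kcal/mol at B3LYP-D3(BJ)/def2-SVP, 26.9 kcal/mol at B3LYP-D3(BJ)/6-31G(d), 25.9 kcal/mol at PBE0-D3(BJ)/def2-TZVP and 31.6 kcal/mol at ωB97M-V/def2-TZVP. Set against B3LYP-D3(BJ)/def2-SVP, PBE0-D3(BJ)/def2-TZVP//B3LYP-D3(BJ)/def2-SVP moves the barrier, counted from the reactant at its lowest located minimum, by 0.0 kcal/mol, which counts as about the same, both in electronic energy in the gas phase.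

Finally, where does the step lead? The step ends on a 2.8 kcal/mol reaction energy in electronic energy between the minima at the two ends of the path at ωB97M-V/def2-TZVP//B3LYP-D3(BJ)/def2-SVP in the gas phase. The same path also carries a 4.1 kcal/mol reaction energy in electronic energy between the minima at the two ends of the path at B3LYP-D3(BJ)/def2-SVP in the gas phase. The relaxed molecules give a 5.5 kcal/mol reaction energy in electronic energy between the separate, relaxed molecules of the two sides at ωB97M-V/def2-TZVP//B3LYP-D3(BJ)/def2-SVP in the gas phase. The blind forecast of 2.0 kcal/mol for the reaction energy in electronic energy between the separate, relaxed molecules of the two sides at ωB97M-V/def2-TZVP//B3LYP-D3(BJ)/def2-SVP in the gas phase was 3.5 kcal/mol too low.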